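For later, the step: `O=[c:9]1[o:5][c:4](C2CCC2)[n:3][s:1]1>>O=[C:9]=[O:5].C1CC([C:4]#[N+:3][S-:1])C1`. The step drawn here, read from left to right, is a loss of carbon dioxide from a 1,3,4-oxathiazol-2-one to a nitrile sulfide. C4-O5 and S1-C9 break, and no bond forms between atoms that start apart. The reactant `O=[c:9]1[o:5][c:4](C2CCC2)[n:3][s:1]1` is a neutral five-membered ring of one sulfur, one nitrogen, one oxygen and two carbons. Round the ring the order is S1, N3, C4, O5, C9, closing back on S1. C9 carries the exocyclic carbonyl oxygen. The only substituent elsewhere is a cyclobutyl group, a saturated four-membered carbon ring. It is bonded to C4 through one of its ring carbons.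

The product side has two molecules. One is `O=[C:9]=[O:5]`, carbon dioxide: C9 in the middle, with a double bond to O5 and a double bond to the exocyclic oxygen of the reactant. The other is `[S-:1][N+:3]#[C:4]C1CCC1`, the nitrile sulfide, an open chain of C4, N3 and S1 with the cyclobutyl group on C4. C4-N3 is drawn as a triple bond there. N3 has a formal plus charge and the terminal S1 a formal minus charge, and S1 has N3 as its one partner.

Each reaction energy is taken between the separate, relaxed molecules of the two sides; the two levels differ in how the energy is computed, not in the structures: the geometries are those of B3LYP-D3(BJ)/def2-SVP; electronic energies in the gas phase are used throughout. This step's reaction energy reads 16.9 kcal/mol at M06-2X/def2-TZVP and 21.4 kcal/mol at ωB97M-V/def2-TZVP: the reaction energy shifts by +4.5 kcal/mol. Among the 261 steps counted for this class, the median shift is +4.7 kcal/mol and eight of ten fall between +4.4 kcal/mol and +5.0 kcal/mol; this step, one of those counted, lies inside that span. With a further step of this class in hand, add 4.7 kcal/mol to the value at M06-2X/def2-TZVP, and the result estimates that step's reaction energy at ωB97M-V/def2-TZVP; 0.3 kcal/mol is the margin, as far as that span reaches from the median; it is the shift's spread that the margin measures: how near either level comes to the true value is another matter. For this step the rule yields 16.9 kcal/mol plus 4.7 kcal/mol, that is 21.6 kcal/mol, where ωB97M-V/def2-TZVP gives 21.4 kcal/mol; the difference, 0.2 kcal/mol, is inside the margin.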